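`c1ccc([C@@H:8]2[N:7]=[CH:4][CH2:6]2)nc1`

C6-C8 breaks, N7-C8 rises to a double bond, C6-C4 rises to a double bond, and C4-N7 drops to a single bond. In labelled form the reaction is `c1ccc([C@@H:8]2[N:7]=[CH:4][CH2:6]2)nc1>>c1ccc(/[CH:8]=[N:7]\[CH:4]=[CH2:6])nc1`.

The reactant, `C1=N[C@@H](c2ccccn2)C1`, is a four-membered ring of three carbons and one nitrogen, with a pyridine ring as its one substituent. Labelled as `c1ccc([C@@H:8]2[N:7]=[CH:4][CH2:6]2)nc1`, the small ring runs from C8 to N7, on to C4, on to C6, and C6 is bonded back to C8. N7 and C4 share the ring's one double bond. N7 bears no hydrogen, C4 bears one, and C6 is a methylene carbon with two. C8 is the saturated carbon on nitrogen: it carries one hydrogen and the pyridine ring, and it is drawn with a defined configuration. The pyridine ring is attached through the carbon next to its own nitrogen, so that nitrogen stands two bonds away from C8.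

The product, `[CH2:6]=[CH:4]/[N:7]=[CH:8]\c1ccccn1`, is an open chain with the heavy-atom sequence C8, N7, C4, C6, and double and single bonds alternate along it. The pyridine ring stays on C8, which keeps its one hydrogen and now stands at one end of the chain as an imine carbon with no defined configuration. N7 is the imine nitrogen and still bears no hydrogen. C4 keeps its hydrogen, and C6 keeps its two as a terminal methylene group, so C4 and C6 form a vinyl group on N7. C6 and C8, neighbours in the reactant, are the two ends of the chain. At the imine double bond, the pyridine ring and the vinyl group are drawn on the same side.

For this reaction's class there is a card, counted over 44 reactions that we computed ourselves; as drawn, each is a four-electron ring opening of a 1-azetine, and each has a path that joins its two ends; all of them are computed here along the path that forms the new carbon-nitrogen double bond in the (Z) form, and start from a 1-azetine with a group at position 4, the saturated carbon on nitrogen. A barrier counts from the minimum at the reactant end of the path; all energies are electronic, at ωB97M-V/def2-TZVP//B3LYP-D3(BJ)/def2-SVP in the gas phase. Eight of ten barriers of the card lie between 35.7 kcal/mol and 42.9 kcal/mol; the median is 39.2 kcal/mol. The card's test on itself: each member is left out in turn and given the median of the others; the mean absolute error is 1.9 kcal/mol, and 68% of the estimates lie within two kcal/mol. This reaction's own estimate, made without it, is 39.2 kcal/mol. The barrier from the calculation itself is 38.7 kcal/mol. That lies inside the span of the card's middle eight tenths. The estimate is 0.5 kcal/mol too high; this miss is smaller than the card's mean error, 1.9 kcal/mol. At the saddle point, C6-C8 measures 2.13 Å to 2.17 Å in eight of ten of the card's reactions, 2.16 Å by the card's estimate and 2.15 Å in the calculation. As judged by how far its bonds have changed, the saddle point is central.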